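`[CH:3]#[N+:9][CH2-:8].FC(F)C[C:5]#[CH:7]`

Two bonds have to be made, C3-C7 and C8-C5, and none has to break. You can read both off the reaction: `[CH:3]#[N+:9][CH2-:8].FC(F)C[C:5]#[CH:7]>>FC(F)C[C:5]1=[CH:7][CH:3]=[N:9][CH2:8]1`. The step drawn here, read from left to right, is a 1,3-dipolar cycloaddition of a nitrile ylide to an alkyne. What are you looking at on the left? The first molecule is a chain of three heavy atoms: C3 carries one hydrogen and a triple bond to N9, which bears the formal plus charge, and N9 is joined by a single bond to C8, a methylene carbon with the formal minus charge. The second molecule is a terminal alkyne: C7 carries one hydrogen, and C5 carries a methylene group with a difluoromethyl group on it. And what is new on the right? A five-membered ring closes through C3-C7 and C8-C5, and both formal charges are gone; C7-C5 ends as a double bond, and so does the carbon-nitrogen bond at C3. Electronic energies in the gas phase, barriers from the separated molecules; both levels on geometries from B3LYP-D3(BJ)/def2-SVP. This step's barrier reads 11.5 kcal/mol at B3LYP/def2-SVP and 6.6 kcal/mol at B3LYP-D3(BJ)/def2-SVP, a move by -4.9 kcal/mol. Its class, 143 steps computed alike, has a median of -6.3 kcal/mol for that change, with eight of ten from -9.1 kcal/mol to -5.2 kcal/mol: this step lies over the upper end of that span. An estimate for a next step of the class computed alike: its barrier at B3LYP/def2-SVP and the class's median on top, 2.8 kcal/mol either way, for the barrier at B3LYP-D3(BJ)/def2-SVP; eight of ten or more of the counted steps bear that out. With nothing added this step's barriers at B3LYP/def2-SVP and at B3LYP-D3(BJ)/def2-SVP lie 4.9 kcal/mol apart; the class's median added gives a sum of 5.2 kcal/mol, 1.4 kcal/mol away: within the allowance; the allowance is the longer of the span's two sides from the median, so a step beyond the end nearer the median can still lie within the allowance. This step is one of the 143 steps counted.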